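`[Pd:1]([C@@H:6]([CH2:4]c1nc(N)nc2n(Cc3ncc(cc3C)C)cnc12)C(=O)OC)([Cl:5])<-[P:3](C(C)(C)C)(C(C)(C)C)c1c(cccc1)-c1ccccc1`

On both sides of the step Pd1 keeps P3, Cl5 and C6, and the ester on C6 and the fused ring system on C4 ride along untouched. We write the step on the board. `[Pd:1]([C@@H:6]([CH2:4]c1nc(N)nc2n(Cc3ncc(cc3C)C)cnc12)C(=O)OC)([Cl:5])<-[P:3](C(C)(C)C)(C(C)(C)C)c1c(cccc1)-c1ccccc1>>[PdH:1]<-1([Cl:5])(<-[P:3](c2c(-c3ccccc3)cccc2)(C(C)(C)C)C(C)(C)C)<-[CH:4](c2c3c(n(cn3)Cc3ncc(C)cc3C)nc(N)n2)=[CH:6]1C(OC)=O` The step is a beta-hydride elimination at palladium. At the start Pd1 holds a biphenylyl di-tert-butylphosphine and chloride. In the drawing Pd1-H4 forms while C4-H4 breaks; C4 joins Pd1 as part of the bound alkene. The drawing leaves it out, but at the start H4 and C4 are already held by Pd1, an agostic contact. A neural network potential named OrbMol v2 supplied both geometries and energies.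

The forecaster had the drawing, the kind of step and a note on the starting form, and no number. It reasoned that the start already lay far along the path: with H4 and C4 both touching Pd1, the carbon-hydrogen bond was stretched, no site had to open and no rotation about the carbon-carbon bond was needed, which pointed to a small barrier. It took the chloride across from the agostic hydrogen as a help, a weak donor that let the strong hydride donor form, while the phosphine kept the metal low-coordinate and turned the ring and ester away, at the price of some crowding once the alkene lay flat. It reckoned that the ester and the ring would make the alkene a good acceptor, held firmly by back-donation even across from phosphorus. Against that it weighed the trade of a carbon-hydrogen and a palladium-carbon sigma bond for a palladium-hydrogen bond and a carbon-carbon pi bond, a mildly uphill exchange. It therefore placed the end a little above the start and the saddle near the product in energy and geometry, with Pd1-H4 almost fully formed and C4-H4 well broken.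

We follow the ring of Pd1, C6, C4 and H4 along the path. At the outset C4-H4 is 1.17 Å, at the top 1.66 Å. For C4-H4 at the transition state the guess came to 1.50 Å, 0.16 Å too short. At the top Pd1-H4 is 1.56 Å, at the finish 1.52 Å. The forecast of 1.60 Å for Pd1-H4 in the transition state lay 0.04 Å too long. At the outset Pd1-C4 is 2.32 Å, at the top 2.24 Å. Pd1-C6 is 2.02 Å at the outset, 2.15 Å at the top and 2.33 Å at the finish. C6-C4 runs from 1.50 Å through 1.40 Å at the top to 1.36 Å. Then we look at the ligands on the metal. Pd1-P3 is 2.42 Å at the outset, 2.35 Å at the top and 2.27 Å at the finish. Pd1-Cl5 goes from 2.34 Å through 2.39 Å at the top to 2.44 Å. At the outset the angle C6-Pd1-Cl5 is 89°, at the top 87°, at the finish 80°. At the start C6 stands across Pd1 from P3, at the end the former H4 from Cl5, and no rearranged form was examined. The bound alkene ends with its two groups on one side of the double bond.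

We leave the lengths and take up the energies. OrbMol v2 was fitted to ωB97M-V/def2-TZVPD, and a small network taught at this level on similar steps corrected the electronic energies. We keep that ledger on the board from here on. Gas-phase electronic energy is meant, measured from the first minimum, where nothing else is named. The path asks for a climb of 4.9 kcal/mol in electronic energy to the saddle point. The path began from a single starting conformer. The guess of 5.0 kcal/mol for the barrier in electronic energy came out 0.1 kcal/mol too high. The step ends 1.1 kcal/mol above its start in electronic energy. The guess for end minus start in electronic energy, 3.0 kcal/mol, ended up 1.9 kcal/mol too high. We also write down 3.6 kcal/mol as the free energy of activation at 298 K and one atmosphere (low modes treated after Grimme). In free energy at 298 K the end lies at 1.0 kcal/mol against the start. The correction enters the electronic energy only, and the thermal terms are the potential's own. Electronic energies contain no zero-point energy, while a hydrogen moves in this step. The remaining steps of the cycle were not computed.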